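`CCO[C@@:2]1(C)[CH:3]=[CH:1][S:9]1`

Notes for later, one step, read straight from the drawing. C2 is the saturated carbon of the ring. It carries an ethoxy group, attached through oxygen, and a methyl group, and it is bonded to S9 and to C3. Next to it, C3 bears one hydrogen and is double-bonded to C1. C1 also bears one hydrogen and is bonded to S9, which has no substituent of its own. The ring in the reactant has four atoms: one sulfur and three carbons. Here is the step as drawn: `CCO[C@@:2]1(C)[CH:3]=[CH:1][S:9]1>>CCO/[C:2](C)=[CH:3]/[CH:1]=[S:9]`.

The step drawn here, read from left to right, is a four-electron ring opening of a 2H-thiete.

Now compare the two sides atom by atom. Nothing joins or leaves: both sides hold the same atoms. S9-C2 breaks, and it is the only bond that breaks. No new bond forms between atoms that were apart. C1-C3 drops to a single bond. C3-C2 rises to a double bond. S9-C1 rises to a double bond. Counting around the reacting atoms helps. S9 starts with two single bonds in the ring and ends with one double bond, to C1 alone. C2 starts with four single bonds and ends with a double bond to C3 plus its single bonds to oxygen and to the methyl group. C1 and C3 each keep their hydrogen. So the drawn product is an open chain, with sulfur doubly bonded to C1 at one end and the ethoxy and methyl groups on C2 at the other.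

The forecaster expected the breaking of the bond to sulfur and the shift of the double bonds to go as one concerted motion. That would make the path a single continuous stage. The forecaster reasoned that the ethoxy group should help, since a lone-pair donor on C2 would stabilise partial positive character there as the bond to sulfur lengthened. The forecaster argued that a carbon-sulfur bond would be weaker than a carbon-carbon bond, and that this should pull the barrier down further. The forecaster inferred a definite estimate for the barrier from these two arguments. The forecaster judged that S9-C2 would be stretched at the transition state while the turning of the ring ends would be only partway done. That would put the transition state about midway along the bond changes.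

On to the calculation, with the conventions fixed once. What follows is electronic energy at B3LYP-D3(BJ)/def2-SVP in the gas phase wherever nothing else is named, with each barrier counted from the minimum at the reactant end of the path. By bond order is meant the Wiberg bond order in the IAO basis.

The bond to keep an eye on along the path is S9-C2. Take its length and its bond order at the low end of the stretch. In the calculation, 1% into the stretch of the path in which the bonds change, the electronic energy at B3LYP-D3(BJ)/def2-SVP in the gas phase stands at 1.1 kcal/mol above the minimum at the reactant end of the path; S9-C2 is 2.05 Å long (bond order 0.79).

Where on the path does the highest point come? The transition state lies at 67% of the stretch of the path in which the bonds change. The blind forecast that the transition state would be central does not hold: judged by how far the bond changes have come, the transition state is late.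

How high is that point? The optimised saddle point carries a barrier in electronic energy above the minimum at the reactant end of the path at B3LYP-D3(BJ)/def2-SVP in the gas phase that comes to 7.6 kcal/mol. Beside it stands a barrier in electronic energy above the minimum at the reactant end of the path at ωB97M-V/def2-TZVP//B3LYP-D3(BJ)/def2-SVP in the gas phase that comes to 13.3 kcal/mol. The blind forecast of 23.0 kcal/mol for the barrier in electronic energy above the minimum at the reactant end of the path at B3LYP-D3(BJ)/def2-SVP in the gas phase came out 15.4 kcal/mol too high.

The shape of the path comes next. The blind forecast that the path would run in one stage holds: the path has a single stage.

The same bond deserves one more look, at the top end of the stretch. On the computed path, 98% into the stretch of the path in which the bonds change, the electronic energy at B3LYP-D3(BJ)/def2-SVP in the gas phase stands at 4.4 kcal/mol above the minimum at the reactant end of the path; S9-C2 is 2.87 Å long (bond order 0.16). At 98% of that stretch the path is not yet at its end: the energy there lies 19.3 kcal/mol above the minimum at the product end of the path. The calculation gives a -14.9 kcal/mol reaction energy in electronic energy between the minima at the two ends of the path at B3LYP-D3(BJ)/def2-SVP in the gas phase.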